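Which bonds have to be made and broken in `CC[CH:6]=[C:8]=O.CCO[CH:3]=[CH2:2]>>CCO[C@@H:3]1[C@H:6](CC)[C:8](=O)[CH2:2]1`?

The step drawn here, read from left to right, is a [2+2] cycloaddition of a ketene with an alkene to a cyclobutanone.

Two bonds have to be made, C6-C3 and C8-C2. Two double bonds give up their second bond: C6-C8 drops to a single bond, and C2-C3 drops to a single bond. No bond between the reacting atoms breaks outright, and no atom leaves either molecule.

Take the ketene now. Its cumulated unit runs from C6 through C8 to the oxygen, with two double bonds in a row: C6-C8 and the carbon-oxygen double bond on C8. C6 is the end carbon of that unit and carries one hydrogen and an ethyl group. C8 is the central carbon: it bears no hydrogen, and its two neighbours are C6 and the oxygen.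

The second molecule is ethyl vinyl ether, and its double bond is C2-C3. C3 carries one hydrogen and the ether oxygen, whose other bond goes to an ethyl group. C2 is a terminal methylene, with two hydrogens and no other substituent.

Look at how the labels pair up. C6, the ethyl-bearing end of the ketene, joins C3, the oxygen-bearing carbon of the vinyl ether. C8, the central ketene carbon, joins the methylene carbon C2.

New in the product is a four-membered ring of C3, C6, C8 and C2, with the ketone at C8 and the ethyl and ethoxy groups on the neighbouring ring carbons C6 and C3, both now stereocentres.

Barriers from the separated molecules, in electronic energy, in the gas phase, on geometries optimised at B3LYP-D3(BJ)/def2-SVP.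

From B3LYP/def2-SVP to B3LYP-D3(BJ)/def2-SVP this step's barrier goes from 18.4 kcal/mol to 13.2 kcal/mol: by -5.2 kcal/mol.

Among the 87 steps of its class computed alike the median move is -6.1 kcal/mol; between -7.0 kcal/mol and -5.3 kcal/mol lie eight of ten: this step lies over the upper end of that span.

In eight of ten or more of these steps the class's median, added to the barrier at B3LYP/def2-SVP, gave the barrier at B3LYP-D3(BJ)/def2-SVP to within 0.9 kcal/mol: on a next step of the class computed alike allow for that much.

This step's own sum, 12.3 kcal/mol, misses its barrier at B3LYP-D3(BJ)/def2-SVP by 0.9 kcal/mol: within the allowance; that allowance is the span's longer side: a step can lie beyond the nearer end of the span and within the allowance; with nothing added the two barriers lie 5.2 kcal/mol apart; this step is itself among the 87 steps counted.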